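Notes to self on this one. Reactant end of the path, two molecules, nothing joined yet: `COC(=O)[N-:4][N+:1](C)=[CH2:8].CO[CH:7]=[CH2:5]>>COC(=O)[N:4]1[N:1](C)[CH2:8][C@H:7](OC)[CH2:5]1`. The step drawn here, read from left to right, is a 1,3-dipolar cycloaddition of an azomethine imine to an alkene.

Take the left-hand molecule atom by atom. Its reacting atoms run N4, N1, C8 in a chain. N4 carries the formal negative charge and, as its one substituent, the methoxycarbonyl group, which puts a carbonyl carbon directly on that nitrogen. N1 carries the formal positive charge, a methyl group and a double bond to C8. C8 is a plain methylene end, with two hydrogens and no other group.

Now the right-hand molecule, a two-carbon alkene with one substituent. C5 is a plain methylene end with two hydrogens. C7 carries one hydrogen and the methoxy group, attached through its oxygen.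

Which ends meet? C8 goes to C7, the methoxy-bearing carbon. N4 goes to C5, the unsubstituted end of the alkene. Two bonds form, C8-C7 and N4-C5. No bond breaks. C8-N1 drops to a single bond, and C7-C5 drops to a single bond. The bond between the two nitrogens is there on both sides of the arrow. So are the methyl group on N1, the methoxycarbonyl group on N4 and the methoxy group on C7. Every hydrogen stays on the carbon it started on.

The product, `COC(=O)[N:4]1[CH2:5][C@@H:7](OC)[CH2:8][N:1]1C`, is a saturated five-membered ring of two nitrogens and three carbons. Walk round it: N4 to N1 to C8 to C7 to C5 and back to N4. C7, with its methoxy group, stands between the two methylene carbons, C8 on the side of N1 and C5 on the side of N4. The formal charges on N4 and N1 are gone in the product. C7 is now a stereocentre, drawn with one configuration, and it is the one carbon stereocentre in the product. The path traced here runs through the exo transition state.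

How far a bond has come means the share that it has made of its change in Wiberg bond order between the path's two ends; energies are electronic, at B3LYP-D3(BJ)/def2-SVP, in the gas phase, counted from the complex of the two partners. The step has a barrier of 15.8 kcal/mol and a reaction energy of -35.5 kcal/mol. The saddle point in numbers: C8-C7 2.19 Å (bond order 0.38) and N4-C5 2.18 Å (bond order 0.33). There the two forming bonds have come 36% of their way on the mean; in its class, 120 steps computed alike, the median is 31% and eight of ten lie between 27% and 34%: this step lies over the upper end of that span. Of these steps the half with a reaction energy of -37.5 kcal/mol or under has its saddle points at a median of 31%, the other half at 32%: within a point of each other: in this class the two halves do not part; this step is of the less downhill half. The 87 classes computed alike, cut in three by their median reaction energies: in the most downhill third (-107.9 kcal/mol to -31.5 kcal/mol) the classes' saddle points lie at a median of 27%, in the middle third at 39%, in the third at the uphill end (-9.5 kcal/mol to +39.7 kcal/mol) at 51%; this step's class, at -37.5 kcal/mol, is of the first third; for related steps textbooks know this direction, the more downhill the earlier the saddle point, as the Hammond postulate. Eight of ten or more of the steps of this step's class keep within 4 points of its median; allow for as much on a next step of the class.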